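Question: in the step `CO[c:8]1o[cH:7][cH:1][cH:9]1.C[N:4]=[O:2]>>CO[C@@:8]12O[C@@H:7]([CH:1]=[CH:9]1)[O:2][N:4]2C`, which bonds change as two molecules become one, and how far, and which way, is its reaction energy corrected between two kinds of energy?

The ring of atoms in which the bonds change has six members: C8, C9, C1 and C7 of the furan, then O2 and N4 of the nitroso group. The step drawn here, read from left to right, is a hetero-Diels-Alder reaction of a diene with a heterodienophile.

On the left stand two molecules. The diene `CO[c:8]1[cH:9][cH:1][cH:7]o1` is a furan with a methoxy group as its one substituent, and the heterodienophile `C[N:4]=[O:2]` is nitrosomethane, with a double bond between N4 and O2. On the right stands one molecule, the bicyclic `CO[C@@:8]12[CH:9]=[CH:1][C@@H:7]([O:2][N:4]1C)O2`, in which three bridges link C8 and C7: the furan oxygen, the C9-C1 unit and the N4-O2 unit.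

The two ends of the diene differ as drawn: C8 bears the methoxy group and C7 bears hydrogen. The two ends of the heterodienophile differ as well: N4 bears the methyl group and O2 bears no substituent. The new bond C8-N4 joins the methoxy-bearing carbon to nitrogen, and the new bond C7-O2 joins the hydrogen-bearing carbon to oxygen. No bond is lost outright. C8-C9 and C1-C7 each drop to a single bond, C9-C1 rises to a double bond, and N4-O2 drops to a single bond. On the right, C8 and C7 are stereocentres, each drawn with a defined configuration.

Throughout this class two molecules become one; each reaction energy is the difference between the separate, relaxed molecules of the two sides: what the product side has, less what the reactant side has; energies, geometries and harmonic frequencies alike come from B3LYP-D3(BJ)/def2-SVP, gas phase; free energies are for ideal gases at 298.15 K, each species at 1 atm. For this step the calculation gives a reaction energy of -8.4 kcal/mol in electronic energy and of 8.8 kcal/mol in free energy: its correction is +17.2 kcal/mol. Two molecules end as one, so free motion has turned into vibration: the entropy term alone comes to +14.9 kcal/mol; zero-point energy and thermal enthalpy make up the other +2.3 kcal/mol of the correction. For the 22,021 computed steps of whatever class in which two molecules become one, the largest with 28 non-hydrogen atoms, the middle one of the corrections is +18.1 kcal/mol; four in five stay between +16.1 kcal/mol and +19.7 kcal/mol; where no class is known, add 18.1 kcal/mol to the electronic reaction energy and keep a margin of 2.0 kcal/mol. That margin comes from the classes counted, most of them cycloadditions, and does not hold for every class: many steps that join two molecules add only about 15 kcal/mol. In this one class 648 steps are counted: median correction +18.7 kcal/mol, four fifths of them between +17.1 kcal/mol and +19.4 kcal/mol; the step told here stands inside that range. To estimate the reaction energy in free energy of a further step of this class, add 18.7 kcal/mol to its electronic reaction energy and allow 1.6 kcal/mol, as far as that range reaches from the median; the margins told here describe the correction's spread, not the reaction energy's accuracy. The coarser rule, worked on this step, gives 9.7 kcal/mol where the calculation has 8.8 kcal/mol: 0.9 kcal/mol apart, inside the coarser rule's margin of 2.0 kcal/mol. By the class's rule the estimate is -8.4 kcal/mol plus 18.7 kcal/mol, or 10.3 kcal/mol: a gap of 1.5 kcal/mol to the computed 8.8 kcal/mol, inside that rule's margin of 1.6 kcal/mol; of the two the rule by the count of molecules lands nearer.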